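Two bonds have to be made in `COC(=O)Oc1cccc([C:7]#[N+:1][S-:3])c1.[CH:2]#[CH:6]>>COC(=O)Oc1cccc(-[c:7]2[n:1][s:3][cH:6][cH:2]2)c1`: C7-C2 and S3-C6 form. No bond is drawn as breaking. C7 carries the benzene ring, N1 stands between C7 and S3, and the formal charges are positive on N1 and negative on S3. Ethyne supplies C2 and C6. C7-N1 and C2-C6 are both drawn triple on the left, and both stand in the five-membered ring on the right, whose atoms run C7, N1, S3, C6, C2. As drawn, from left to right, this step is a 1,3-dipolar cycloaddition of a nitrile sulfide to an alkyne.

The saddle point and the minima on both sides were optimised at B3LYP-D3(BJ)/def2-SVP, and each other level in this paragraph is a single point on those geometries. How high does the saddle point lie above the two molecules, and how far does that figure differ from one level to the next? What follows is electronic energy at B3LYP-D3(BJ)/def2-SVP in the gas phase wherever nothing else is named, with each barrier counted from the separated molecules.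

The differences come before the barriers. Start with the dispersion term: at B3LYP-D3(BJ)/def2-SVP, in electronic energy, the D3(BJ) dispersion term lowers the barrier, counted from the separated molecules, by 6.1 kcal/mol. Next comes a change of basis set alone: in electronic energy in the gas phase, the change from B3LYP-D3(BJ)/def2-SVP to B3LYP-D3(BJ)/def2-TZVP//B3LYP-D3(BJ)/def2-SVP raises the barrier, counted from the separated molecules, by 2.1 kcal/mol. Three other levels bring a new functional and a new basis set at once. Taking them one by one, in electronic energy in the gas phase, the change from B3LYP-D3(BJ)/def2-SVP to M06-2X/6-311+G(d,p)//B3LYP-D3(BJ)/def2-SVP raises the barrier, counted from the separated molecules, by 4.9 kcal/mol. Next, in electronic energy in the gas phase, the change from B3LYP-D3(BJ)/def2-SVP to ωB97M-V/def2-TZVP//B3LYP-D3(BJ)/def2-SVP raises the barrier, counted from the separated molecules, by 3.9 kcal/mol. Finally, in electronic energy in the gas phase, the change from B3LYP-D3(BJ)/def2-SVP to ωB97X-D/def2-TZVP//B3LYP-D3(BJ)/def2-SVP raises the barrier, counted from the separated molecules, by 5.5 kcal/mol.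

What, then, are the barriers themselves? The geometry's own level places the saddle point at a barrier in electronic energy above the separated molecules at B3LYP-D3(BJ)/def2-SVP in the gas phase that comes to 5.3 kcal/mol, and beside it stands a barrier in electronic energy above the separated molecules at B3LYP/def2-SVP//B3LYP-D3(BJ)/def2-SVP in the gas phase that comes to 11.4 kcal/mol. The change of basis set leaves a barrier in electronic energy above the separated molecules at B3LYP-D3(BJ)/def2-TZVP//B3LYP-D3(BJ)/def2-SVP in the gas phase that comes to 7.4 kcal/mol. The calculation then arrives at a barrier in electronic energy above the separated molecules at M06-2X/6-311+G(d,p)//B3LYP-D3(BJ)/def2-SVP in the gas phase that comes to 10.2 kcal/mol. The remaining two levels give a barrier in electronic energy above the separated molecules at ωB97M-V/def2-TZVP//B3LYP-D3(BJ)/def2-SVP in the gas phase that comes to 9.2 kcal/mol and a barrier in electronic energy above the separated molecules at ωB97X-D/def2-TZVP//B3LYP-D3(BJ)/def2-SVP in the gas phase that comes to 10.8 kcal/mol.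

How much energy separates the two sides of the reaction? The geometry's own level has a reaction energy of -83.3 kcal/mol in electronic energy between the separate, relaxed molecules of the two sides at B3LYP-D3(BJ)/def2-SVP in the gas phase, and next to it stands a reaction energy of -77.2 kcal/mol in electronic energy between the separate, relaxed molecules of the two sides at B3LYP/def2-SVP//B3LYP-D3(BJ)/def2-SVP in the gas phase. The change of basis set gives a reaction energy of -80.2 kcal/mol in electronic energy between the separate, relaxed molecules of the two sides at B3LYP-D3(BJ)/def2-TZVP//B3LYP-D3(BJ)/def2-SVP in the gas phase. The other three levels have a reaction energy of -80.8 kcal/mol in electronic energy between the separate, relaxed molecules of the two sides at M06-2X/6-311+G(d,p)//B3LYP-D3(BJ)/def2-SVP in the gas phase, then a reaction energy of -88.6 kcal/mol in electronic energy between the separate, relaxed molecules of the two sides at ωB97M-V/def2-TZVP//B3LYP-D3(BJ)/def2-SVP in the gas phase, and finally a reaction energy of -87.3 kcal/mol in electronic energy between the separate, relaxed molecules of the two sides at ωB97X-D/def2-TZVP//B3LYP-D3(BJ)/def2-SVP in the gas phase.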